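`[Pd+:6]<-1(<-[P:4](CC[P:5]1(C)C)(C)C)[C@H:2]([CH2:1]c1cc([nH]c1Cl)C(/C=C/c1ccc(c(c1)OC)OC)=O)C(=O)OC`

Next to the metal Pd6 sit P4 and P5, each bearing methyl groups, and C2, which bears a methyl ester. C1, the neighbour of C2, bears H1 and a pyrrole ring; that ring carries a chlorine and an enone side chain ending in a dimethoxyphenyl ring. The step is drawn here: `[Pd+:6]<-1(<-[P:4](CC[P:5]1(C)C)(C)C)[C@H:2]([CH2:1]c1cc([nH]c1Cl)C(/C=C/c1ccc(c(c1)OC)OC)=O)C(=O)OC>>[PdH+:6]<-1<-2(<-[CH:2](C(OC)=O)=[CH:1]2c2cc([nH]c2Cl)C(/C=C/c2cc(OC)c(cc2)OC)=O)<-[P:4](C)(C)CC[P:5]1(C)C`. The step is the loss of a beta hydrogen from a cationic palladium alkyl to the metal. The ligands on Pd6 at the start include bis(dimethylphosphino)ethane. The geometries and energies rest on a neural network potential, OrbMol v2. Which atoms take part in the change? By the drawing, Pd6-H1 forms, and C1-H1 breaks; C1 joins Pd6 as part of the bound alkene. Is the moving hydrogen already in contact with the metal before the step begins? The drawing omits it, but at the start H1 and C1 are already held by Pd6, an agostic contact. What stands opposite what around the metal? On Pd6, C2 lies opposite P5 at the start and the former H1 opposite P4 at the end; forms with the ligands rearranged were not computed. How do the ester and the pyrrole ring lie on the new alkene? At the end the two groups on the bound alkene stand on opposite sides of the double bond. What charge does the whole complex carry, and does a counterion accompany it? The system is a cation with one charge, treated without a counterion. How far does the hydrogen travel on its way from carbon to metal? C1-H1 is 1.19 Å in the starting form and 1.74 Å at the top of the barrier, and at the top of the barrier Pd6-H1 is 1.59 Å, in the final form 1.58 Å. How do the carbon atoms respond? In the starting form Pd6-C1 is 2.34 Å, at the top of the barrier 2.30 Å, and Pd6-C2 passes from 2.05 Å through 2.15 Å at the top of the barrier to 2.26 Å. C2-C1 passes from 1.49 Å through 1.41 Å at the top of the barrier to 1.37 Å. What happens at the phosphorus atoms? Pd6-P5 passes from 2.34 Å in the starting form to 2.27 Å at the top of the barrier and to 2.23 Å in the final form, and Pd6-P4 stands at 2.32 Å at the top of the barrier, against 2.25 Å in the starting form and 2.35 Å in the final form. At the top of the barrier the angle C1-H1-Pd6 is 87°, in the final form 71°. OrbMol v2 aims to copy ωB97M-V/def2-TZVPD, and a small network trained at this level on like steps corrected its electronic energies. Zero-point energy is missing from the electronic energies, and a hydrogen moves in this step. Gas-phase electronic energy is meant, measured from the starting minimum, unless said otherwise. The step passes through a saddle point 5.0 kcal/mol above the start in electronic energy and is assigned 3.4 kcal/mol as the free energy of activation at 298 K and one atmosphere (low modes treated after Grimme). One initial conformer underlies the barrier. Where does the final form lie against the start? Counted from the start, the final form is 2.8 kcal/mol higher in electronic energy, and in free energy at 298 K, end minus start is 2.0 kcal/mol. Thermal terms stem from the uncorrected potential. In one direction, forward or back, the barrier is near the error of the method. The earlier and later steps of the cycle were not computed.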